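`C/[N+:4]([CH2-:2])=[CH:7]/C.C/[CH:1]=[CH:5]/OC(F)(F)F`

Both reactions use the same alkene, `C/[CH:1]=[CH:5]/OC(F)(F)F`, with a methyl group on C1 and a trifluoromethoxy group on C5. Both also use the same three-atom chain of C2, N4 and C7, with a methylene end at C2, a methyl group on N4, a formal minus charge on C2 and a formal plus charge on N4. The one change sits on C7, which carries a methyl group in `[CH2-]/[N+](C)=C\C`, the methyl member, and a vinyl group in `C=C/C=[N+](\[CH2-])C`, the vinyl member. The two reactions are drawn as `C/[N+:4]([CH2-:2])=[CH:7]/C.C/[CH:1]=[CH:5]/OC(F)(F)F>>C[N:4]1[CH2:2][C@H:1](C)[C@@H:5](OC(F)(F)F)[C@H:7]1C` and `C=C/[CH:7]=[N+:4](/C)[CH2-:2].C/[CH:1]=[CH:5]/OC(F)(F)F>>C=C[C@@H:7]1[N:4](C)[CH2:2][C@@H:1](C)[C@@H:5]1OC(F)(F)F`. In each, C7-C5 and C2-C1 form, C7-N4 drops to a single bond, C5-C1 drops to a single bond, and a ring of five atoms closes through N4, C2, C1, C5 and C7.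

C7 gains a bond in this step, and the changed group stands directly on it. C2 gains the other new bond and lies two bonds away from C7, through N4. What does a change on this reacting atom do to the barrier? Does it touch the new bond at C7, the new bond at C2, or both? And what becomes of the charge at the methylene end?

For the energies, unless something else is named, barriers are counted from the separated molecules and given in electronic energy, in the gas phase, at ωB97M-V/def2-TZVP//B3LYP-D3(BJ)/def2-SVP. Each member's transition state is the endo one; the exo paths are not compared here. Endo and exo go by the alkene's methyl group here, and not by its ether group. In the calculation, from the vinyl member to the methyl member the barrier in electronic energy above the separated molecules at ωB97M-V/def2-TZVP//B3LYP-D3(BJ)/def2-SVP in the gas phase goes down by 1.7 kcal/mol, from 5.4 kcal/mol to 3.7 kcal/mol. For comparison, the barrier in electronic energy above the separated molecules at B3LYP-D3(BJ)/def2-SVP in the gas phase for the vinyl member, 1.0 kcal/mol, is higher than that for the methyl member, -0.7 kcal/mol.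

Now to the two transition states, where by bond order is meant the Wiberg bond order in the IAO basis, by charge the IAO charge, at B3LYP-D3(BJ)/def2-SVP. As for their place on the path, the transition state is early in both members. The inquiry starts at the changed atom itself, with C7-C5, and widens to the charges on the atoms around it. Here the two members are about the same in the share of its change in bond order that C7-C5 has made, the charge on C7, the charge on C5 and the charge on C1, all at the transition state.

Then comes C2-C1, the new bond at the other end of the chain. In the optimised structures, the share of its change in bond order that C2-C1 has made at the transition state of the vinyl member, 34%, is larger than that at the transition state of the methyl member, 28%. How do the two new bonds stand against each other within a single member? On this point, at the transition state of the methyl member, C2-C1 and C7-C5 are about equally far along.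

One reacting carbon remains, the methylene carbon C2, which starts with the formal minus charge in both members. At this atom, the charge on C2 at the transition state of the vinyl member, -0.24 e, is more positive than that at the transition state of the methyl member, -0.29 e.

Where does the step end, once the ring has closed? For the whole step, the calculation finds that the reaction energy in electronic energy between the separate, relaxed molecules of the two sides at ωB97M-V/def2-TZVP//B3LYP-D3(BJ)/def2-SVP in the gas phase for the methyl member, -73.0 kcal/mol, is lower than that for the vinyl member, -69.4 kcal/mol.

Does the charge on C2 go along with the barrier here?

In this pair the lower barrier in electronic energy above the separated molecules at ωB97M-V/def2-TZVP//B3LYP-D3(BJ)/def2-SVP in the gas phase goes with the more negative charge on C2 at the transition state.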